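At the reactant end of the path, before any bond has started to change, the molecule is a neutral five-membered ring of one sulfur atom and four carbon atoms, with one carbon-carbon double bond in the ring. The reaction as drawn is `O=[S:8]1(=O)[CH2:3][CH:9]=[C:7](C2CCC2)[CH2:2]1>>O=[S:8]=O.C1CC([C:7]([CH:9]=[CH2:3])=[CH2:2])C1`. As drawn, from left to right, this step is a cheletropic loss of sulfur dioxide from a 3-sulfolene to a diene. A walk round the ring of `O=[S:8]1(=O)[CH2:3][CH:9]=[C:7](C2CCC2)[CH2:2]1` starts at S8, which carries two oxygen atoms, each drawn with a double bond, and is joined to the two methylene carbons C3 and C2. C3 is bonded to C9, a ring carbon with one hydrogen atom. C9 is joined by the double bond to C7. C7 has no hydrogen atom: it is bonded to C2, which closes the ring, and it carries the cyclobutyl group, a saturated four-membered carbon ring attached through one of its carbons. The two methylene carbons bear nothing but their hydrogen atoms and differ only in their neighbours: C2 stands next to C7, the carbon with the cyclobutyl group, and C3 stands next to C9, the carbon with the hydrogen atom. The two carbon-sulfur bonds are thus different bonds as drawn. Two bonds break, C3-S8 and C2-S8. S8 then has no carbon neighbour and departs with its two oxygen atoms as sulfur dioxide, `O=[S:8]=O`. The four carbons C2, C7, C9 and C3 remain as an open chain, the diene `[CH2:3]=[CH:9][C:7](=[CH2:2])C1CCC1`. In the same step, the three carbon-carbon bonds of that chain change their order: C3-C9 rises to a double bond, C7-C2 rises to a double bond, and C9-C7 drops to a single bond. Each link of the chain is already present in the ring, so no bond forms between atoms that were apart. No hydrogen atom moves, and the bonds of the cyclobutyl group are absent from those that change. In the diene, the cyclobutyl group stands on C7, an inner carbon of the chain, C9 beside it keeps its one hydrogen atom, and C2 and C3 are the two methylene ends. Every atom of the reactant is found in one of the two products. A bond's progress is the share made of its change in Wiberg bond order from end to end of the path; the energies, electronic, in the gas phase, at B3LYP-D3(BJ)/def2-SVP, count from the minimum at the reactant end of the path. 19.3 kcal/mol is the barrier, +2.7 kcal/mol the reaction energy. At the saddle point C3-S8 measures 2.46 Å (bond order 0.27) and C2-S8 measures 2.19 Å (bond order 0.42). On the mean the two breaking bonds have come 55% of their way at the saddle point; the 408 steps of its class computed alike show a median of 54%, eight of ten between 50% and 58%: this step lies inside that span. These steps split at their median reaction energy, +1.1 kcal/mol: the half with the lower reaction energies has its saddle points at a median of 54%, the other half at 55%: within a point of each other: in this class the two halves do not part; this step is of the half with the higher reaction energies. Beside two other classes computed alike, from the most downhill on, each with its median reaction energy and the median of how far the bonds have come at its saddle points: 158 steps of the kind a 1,3-dipolar cycloaddition of an azimine to an alkyne: -51.5 kcal/mol, 30%; 415 steps of the kind a 1,3-dipolar cycloaddition of a nitrone to an alkene: -20.9 kcal/mol, 39%; this step's own class, 408 steps: +1.1 kcal/mol, 54%. Eight of ten or more of the steps of this step's class keep within 4 points of its median; allow for as much on a next step of the class. With the geometries unchanged, a better level, ωB97M-V/def2-TZVP, gives this step a barrier of 35.0 kcal/mol. For steps of this kind ωB97M-V/def2-TZVP puts the reaction energy about 13 kcal/mol higher than B3LYP-D3(BJ)/def2-SVP does, which would make it about +16 kcal/mol for this step. At ωB97M-V/def2-TZVP the median reaction energy for this step's class would be about +14 kcal/mol in place of +1.1 kcal/mol.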